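Exam question: starting from the structures, trace this step along its path and state where its transition state lies and how high its barrier is.

The step as drawn is `C[c:9]1[n:3][n:7][cH:1][n:2][n:5]1.COB(OC)[CH:4]=[CH2:11]>>COB(OC)[C@H:4]1[C@@:9]2(C)[N:3]=[N:7][C@H:1]([N:2]=[N:5]2)[CH2:11]1`. The ring compound `C[c:9]1[n:3][n:7][cH:1][n:2][n:5]1` has six ring atoms, four of them nitrogen and two of them carbon, and the nitrogens stand in two adjacent pairs. Of the two ring carbons, C9 carries a methyl group and C1 carries a hydrogen. Each has two ring nitrogens as neighbours: N3 and N5 flank C9, while N7 and N2 flank C1. The second molecule, `[CH2:11]=[CH:4]B(OC)OC`, has a carbon-carbon double bond between C4 and C11. C4 carries one hydrogen and a boron atom, and that boron holds two methoxy groups. C11 is a methylene end. Two bonds form as drawn, C9-C4 and C1-C11, which joins the boron-bearing carbon to the methyl-bearing carbon and the methylene end to the hydrogen-bearing carbon. In the drawn product `COB(OC)[C@@H:4]1[CH2:11][C@H:1]2[N:2]=[N:5][C@:9]1(C)[N:3]=[N:7]2`, C9 and C1 each have four single bonds, C9 still holding its methyl group and C1 its hydrogen. The boron group stays on C4. C4-C11 drops to a single bond. N3-N7 rises to a double bond, and N5-N2 rises to a double bond.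

The step drawn here, read from left to right, is a Diels-Alder reaction of an azine with an alkene.

What follows is electronic energy at B3LYP-D3(BJ)/def2-SVP in the gas phase wherever nothing else is named, with each barrier counted from the complex of the two partners. Here, the bond orders are of Wiberg's kind, in the IAO basis and the charges are IAO charges. The path has a single stage.

What lengths and bond orders do C9-C4 and C1-C11 have along the path? 25% into the stretch of the path in which the bonds change, the electronic energy at B3LYP-D3(BJ)/def2-SVP in the gas phase stands at 10.3 kcal/mol above the complex of the two partners; C9-C4 is 2.50 Å long (bond order 0.11), C1-C11 is 2.37 Å long (0.14).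

Where does the transition state lie? The transition state is reached at 52% of the stretch of the path in which the bonds change. Judged by how far the bond changes have come, the transition state is early.

How high is the barrier? The climb to the transition state comes out as a 15.4 kcal/mol barrier in electronic energy above the complex of the two partners at B3LYP-D3(BJ)/def2-SVP in the gas phase, beside a 17.1 kcal/mol barrier in electronic energy above the complex of the two partners at ωB97M-V/def2-TZVP//B3LYP-D3(BJ)/def2-SVP in the gas phase.

On the product side of the transition state, the bonds to read are again C9-C4 and C1-C11. 77% into the stretch of the path in which the bonds change, the electronic energy at B3LYP-D3(BJ)/def2-SVP in the gas phase stands at 6.3 kcal/mol above the complex of the two partners; C9-C4 is 2.01 Å long (bond order 0.61), C1-C11 is 1.75 Å long (0.77). The point at 77% of that stretch is not the path's end: its energy stands 18.4 kcal/mol above the minimum at the product end of the path. The step comes with a reaction energy of -12.1 kcal/mol in electronic energy between the minima at the two ends of the path at B3LYP-D3(BJ)/def2-SVP in the gas phase. On the same geometries the more reliable ωB97M-V/def2-TZVP gives this step a reaction energy of -17.8 kcal/mol.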